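The bonds to be made in `C[C:7](=O)[C@@H:2](C)[N:9]=[C:1]=O>>C[C:7](=O)[N:9]1[C:1](=O)[C@@H:2]1C` are the new bond C2-C1 and the new bond C7-N9, while C2-C7 breaks and N9-C1 drops to a single bond. A class here gathers steps in which the same bonds change; in this step a carbon-carbon bond forms, a carbon-nitrogen bond forms, a carbon-carbon bond breaks and a carbon-nitrogen double bond becomes a single bond; its fellow members are steps that start from one molecule, from a public data set, recomputed here. The class takes in which changing bonds share an atom and leaves out all else in a structure; in size the members go up to 10 non-hydrogen atoms. The reactant is an open-chain ketone that carries an isocyanate group. Its carbonyl carbon C7 bears a methyl group and the carbonyl oxygen, and it is bonded to C2. C2 is a stereocentre, drawn with a defined configuration: besides C7 it holds a methyl group, a hydrogen and the nitrogen N9. N9 is the nitrogen of the isocyanate group and has a double bond to C1, and C1 has a second double bond to its oxygen. At the saddle point the reacting atoms C2, C7, N9 and C1 form a ring of four atoms. The product holds a new ring of three atoms, N9, C1 and C2: the acetyl group now stands on the ring nitrogen N9, C1 is a ring carbonyl carbon, and C2 is a ring carbon with a methyl group and a hydrogen, again drawn with a defined configuration. Barriers from the minimum at the reactant end of the path, in electronic energy, in the gas phase, on geometries optimised at B3LYP-D3(BJ)/def2-SVP. -0.1 kcal/mol: by so much this step's barrier moves from B3LYP/def2-SVP, 80.8 kcal/mol, to B3LYP-D3(BJ)/def2-SVP, 80.7 kcal/mol. The 101 steps of its class computed alike show -0.6 kcal/mol in the median for that change, eight of ten between -1.7 kcal/mol and 0.0 kcal/mol: this step lies inside that span. The class moves by -0.6 kcal/mol in the median, by less than its allowance; on a single step the median may help or not; for a next step computed alike expect the barrier at B3LYP-D3(BJ)/def2-SVP within 1.1 kcal/mol of its barrier at B3LYP/def2-SVP plus the class's median: it held in eight of ten or more of these steps. This step's own barriers, 80.8 kcal/mol at B3LYP/def2-SVP and 80.7 kcal/mol at B3LYP-D3(BJ)/def2-SVP, differ by 0.1 kcal/mol; the sum with the median, 80.2 kcal/mol, is 0.5 kcal/mol off, within the allowance; for this one step adding the median widens the miss. This step belongs to the 101 steps counted.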